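For the step `CC(=O)OC[C:4](=[C:2]=[O:5])[C:7](C)=[O:10].[CH2:9]=[O:8]>>CC(=O)OC[C:4]1=[C:7](C)[O:10][CH2:9][O:8][C:2]1=[O:5]`, which bonds must be made and broken, what barrier does each of two kinds of calculation give, and what is to be allowed for on a next step of the class?

The step drawn here, read from left to right, is a [4+2] cycloaddition of an alpha-oxoketene with a carbonyl compound to a 1,3-dioxin-4-one.

The bonds to be made are O10-C9 and C2-O8, and no pair of bonded atoms in either molecule comes apart. In `CC(=O)OC[C:4](=[C:2]=[O:5])[C:7](C)=[O:10]`, C4 is double-bonded to C2 and singly bonded to C7 and to the methylene carbon of the acetoxymethyl group. C2 is the ketene carbon and bears only C4 and O5. C7 bears the methyl group, a double bond to O10, and C4. The atoms O10, C7, C4 and C2 make up an open chain of alternating double and single bonds. In `[CH2:9]=[O:8]`, C9 bears two hydrogens and a double bond to O8. O10 at one end of the chain takes C9, and C2 at the other end takes O8. Along the chain, O10-C7 drops to a single bond, C7-C4 rises to a double bond and C4-C2 drops to a single bond. In the formaldehyde unit, C9-O8 drops to a single bond. The acetoxymethyl group and the methyl group take no part in the bonds that change. The product `CC(=O)OC[C:4]1=[C:7](C)[O:10][CH2:9][O:8][C:2]1=[O:5]` holds one new six-membered ring of C4, C7, O10, C9, O8 and C2: C2 is now a carbonyl carbon bonded to O5, O8 and C4, C7 bears the methyl group and O10, C9 is a methylene carbon bonded to two oxygens, and C4 keeps the acetoxymethyl group.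

The geometries come from B3LYP-D3(BJ)/def2-SVP; the barriers, electronic energies in the gas phase, count from the separated molecules. Between M06-2X/def2-TZVP and ωB97M-V/def2-TZVP this step's barrier moves by -1.4 kcal/mol: from 8.4 kcal/mol to 7.0 kcal/mol. Eight of ten of the 67 steps of its class computed alike show a move between -2.1 kcal/mol and -0.9 kcal/mol, with a median of -1.4 kcal/mol: this step lies inside that span. What to allow for on a next step of this class computed alike: 0.7 kcal/mol around the barrier at M06-2X/def2-TZVP with the class's median added, as in eight of ten or more of these steps. On this step itself 8.4 kcal/mol with the median added gives 7.0 kcal/mol, 0.0 kcal/mol from the 7.0 kcal/mol at ωB97M-V/def2-TZVP: within that allowance; without the median added the miss is 1.4 kcal/mol; this step is itself among the 67 steps counted.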